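Question: how high is the barrier of the exo cycloaddition of `C=C/C=C/Cl` to `O=C1C=CC(=O)C(F)=C1`, and how does the number depend on where the count begins, on the level of theory and on the medium?

Start from the structures as drawn. In the diene `Cl/[CH:4]=[CH:3]/[CH:6]=[CH2:7]` the end carbon C4 bears a chlorine, and the other end, C7, is a plain methylene. In the second molecule, `O=C1C=CC(=O)[CH:9]=[C:1]1F`, C1 bears a fluorine, C9 bears a hydrogen, and each of the two is bonded to a carbonyl carbon of the ring. The bonds C7-C1 and C4-C9 form. C7-C6 and C3-C4 each drop to a single bond, C6-C3 rises to a double bond, and C1-C9 drops to a single bond. The reacting atoms make a ring of six at the exo transition state, and the product is `O=C1C=CC(=O)[C@@]2(F)CC=C[C@H](Cl)[C@@H]12`.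

The forecaster reasoned that the two carbonyl groups pull electron density out of the reacting double bond and that the fluorine polarizes it further. It reasoned that the exo arrangement should add something to the climb, but that the barrier would stay moderate. For the reaction energy the forecaster argued that two pi bonds would be traded for two sigma bonds, and it expected a small cost from the fused ring system.

Now the convention: unless something else is named, an energy here is an electronic energy at ωB97M-V/def2-TZVP on geometries from B3LYP-D3(BJ)/def2-SVP in the gas phase, and a barrier is counted from the separated molecules. In that convention the saddle point has a barrier in electronic energy above the separated molecules at ωB97M-V/def2-TZVP//B3LYP-D3(BJ)/def2-SVP in the gas phase that comes to 18.9 kcal/mol. The blind forecast of 15.0 kcal/mol for the barrier in electronic energy above the separated molecules at ωB97M-V/def2-TZVP//B3LYP-D3(BJ)/def2-SVP in the gas phase lies 3.9 kcal/mol under the calculated value. The whole step has a -43.8 kcal/mol reaction energy in electronic energy between the separate, relaxed molecules of the two sides at ωB97M-V/def2-TZVP//B3LYP-D3(BJ)/def2-SVP in the gas phase. On the energy of reaction, the blind forecast of -28.0 kcal/mol for the reaction energy in electronic energy between the separate, relaxed molecules of the two sides at ωB97M-V/def2-TZVP//B3LYP-D3(BJ)/def2-SVP in the gas phase lies 15.8 kcal/mol over the calculated value.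

The starting point of the count comes next. The two molecules can form a complex, and from there the calculation finds a barrier in electronic energy above the complex of the two partners at ωB97M-V/def2-TZVP//B3LYP-D3(BJ)/def2-SVP in the gas phase that comes to 21.1 kcal/mol. At the level of the geometry itself, counted from the complex of the two partners the barrier in electronic energy at B3LYP-D3(BJ)/def2-SVP in the gas phase is 4.3 kcal/mol higher than counted from the separated molecules. Keep basis-set superposition in mind: with a double-zeta basis, partners that sit close use each other's basis functions, so the complex and the saddle point both come out a few kcal/mol too low relative to the separated molecules.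

Then the level of theory, with the geometries kept: on the geometries optimised at B3LYP-D3(BJ)/def2-SVP, the saddle point's and those of the minima on both sides, the barrier in electronic energy above the separated molecules in the gas phase comes to 12.4 kcal/mol at B3LYP-D3(BJ)/def2-SVP, 12.8 kcal/mol at B3LYP-D3(BJ)/6-31G(d), 15.4 kcal/mol at M06-2X/6-31G(d), 17.1 kcal/mol at ωB97X-D/def2-SVP and 18.9 kcal/mol at ωB97M-V/def2-TZVP. Against the geometry's own level, in electronic energy in the gas phase, the change from B3LYP-D3(BJ)/def2-SVP to B3LYP-D3(BJ)/6-31G(d)//B3LYP-D3(BJ)/def2-SVP moves the barrier, counted from the separated molecules, by 0.4 kcal/mol, which counts as about the same. With another functional, in electronic energy in the gas phase, the change from B3LYP-D3(BJ)/def2-SVP to M06-2X/6-31G(d)//B3LYP-D3(BJ)/def2-SVP raises the barrier, counted from the separated molecules, by 3.0 kcal/mol. For the remaining double-zeta level, in electronic energy in the gas phase, the change from B3LYP-D3(BJ)/def2-SVP to ωB97X-D/def2-SVP//B3LYP-D3(BJ)/def2-SVP raises the barrier, counted from the separated molecules, by 4.7 kcal/mol.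

The medium closes the answer. For acetonitrile, going from the gas phase to the SMD (solvation model based on density) continuum model of acetonitrile at B3LYP-D3(BJ)/def2-SVP, in electronic energy, lowers the barrier, counted from the separated molecules, by 1.3 kcal/mol. For toluene, going from the gas phase to the SMD (solvation model based on density) continuum model of toluene at B3LYP-D3(BJ)/def2-SVP, in electronic energy, moves the barrier, counted from the separated molecules, by 0.2 kcal/mol, which counts as about the same.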